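`CC(C)[C:4](=[O:1])/[CH:7]=[CH:9]\[O:6][Si:3](C)(C)C`

Read from left to right, the reactant has an isopropyl group on the carbonyl carbon C4, and O1 is the carbonyl oxygen. C4 is bonded to C7, C7 is double-bonded to C9, and C9 carries O6, which bears the trimethylsilyl group through Si3. The reaction as drawn is `CC(C)[C:4](=[O:1])/[CH:7]=[CH:9]\[O:6][Si:3](C)(C)C>>CC(C)/[C:4]([O:1][Si:3](C)(C)C)=[CH:7]/[CH:9]=[O:6]`. As drawn, from left to right, this step is a 1,5-shift of a silyl group between the two oxygens of a silyl enol ether of a 1,3-dicarbonyl compound. O1-Si3 forms and O6-Si3 breaks, while C4-C7 and C9-O6 each rise to a double bond and O1-C4 and C7-C9 each drop to a single bond.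

The forecaster pictured O1 close enough to reach Si3 directly, with the geometry of the C7-C9 double bond holding O1 and O6 on the same side. It expected silicon to become five-coordinate in the transition state. The forecaster reasoned that silicon would tolerate this arrangement well and that no charge would have to separate. The forecaster concluded that the shift should be facile. For the two ends of the step, the forecaster reasoned that the ketone carbonyl of the reactant would be stronger than the aldehyde carbonyl of the product. The extra alkyl substituent on the enol ether of the product should win back only a little. Conjugation should be preserved on both sides. The step was expected to run uphill, with the product above the reactant.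

The level is ωB97M-V/def2-TZVP//B3LYP-D3(BJ)/def2-SVP in the gas phase and the energies are given in electronic energy, unless something else is named; a barrier is counted from the reactant at its lowest located minimum. The calculation finds a barrier of 10.4 kcal/mol in electronic energy above the reactant at its lowest located minimum at ωB97M-V/def2-TZVP//B3LYP-D3(BJ)/def2-SVP in the gas phase for the shift. On the height of this climb, the blind forecast of 19.0 kcal/mol for the barrier in electronic energy above the reactant at its lowest located minimum at ωB97M-V/def2-TZVP//B3LYP-D3(BJ)/def2-SVP in the gas phase was 8.6 kcal/mol too high.

The bare electronic energy is the first of several ways to state the climb. Next in line comes a barrier of 10.7 kcal/mol in electronic energy with zero-point energy above the reactant at its lowest located minimum at ωB97M-V/def2-TZVP//B3LYP-D3(BJ)/def2-SVP in the gas phase. The enthalpy of activation is the difference in enthalpy between the saddle point and the reactant, with zero-point and thermal energy included. On that scale the step has a barrier of 9.8 kcal/mol in enthalpy above the reactant at its lowest located minimum at ωB97M-V/def2-TZVP//B3LYP-D3(BJ)/def2-SVP in the gas phase. Free energy brings a barrier of 12.6 kcal/mol in free energy (harmonic, 1 atm) above the reactant at its lowest located minimum at ωB97M-V/def2-TZVP//B3LYP-D3(BJ)/def2-SVP in the gas phase. The treatment of the low modes gives a barrier of 11.9 kcal/mol in free energy (low modes after Grimme, 1 atm) above the reactant at its lowest located minimum at ωB97M-V/def2-TZVP//B3LYP-D3(BJ)/def2-SVP in the gas phase. The standard state comes next, with a barrier of 11.9 kcal/mol in free energy (low modes after Grimme, 1 M) above the reactant at its lowest located minimum at ωB97M-V/def2-TZVP//B3LYP-D3(BJ)/def2-SVP in the gas phase.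

The structures can also stay fixed while the functional and basis set change. Across these choices, the barrier in electronic energy above the reactant at its lowest located minimum in the gas phase, always with the saddle point and the minima on both sides as optimised at B3LYP-D3(BJ)/def2-SVP, comes to 10.7 kcal/mol at B3LYP-D3(BJ)/def2-SVP, 11.8 kcal/mol at B3LYP-D3(BJ)/def2-TZVP, 9.2 kcal/mol at PBE0-D3(BJ)/def2-SVP, 10.1 kcal/mol at PBE0-D3(BJ)/def2-TZVP and 10.4 kcal/mol at ωB97M-V/def2-TZVP.

Continuum solvent comes last. For acetonitrile, going from the gas phase to the SMD (solvation model based on density) continuum model of acetonitrile at B3LYP-D3(BJ)/def2-SVP, in electronic energy, moves the barrier, counted from the reactant at its lowest located minimum, by 0.3 kcal/mol, which counts as about the same. For toluene, going from the gas phase to the SMD (solvation model based on density) continuum model of toluene at B3LYP-D3(BJ)/def2-SVP, in electronic energy, moves the barrier, counted from the reactant at its lowest located minimum, by 0.2 kcal/mol, which counts as about the same.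

The step has a 0.0 kcal/mol reaction energy in electronic energy between the minima at the two ends of the path at ωB97M-V/def2-TZVP//B3LYP-D3(BJ)/def2-SVP in the gas phase. The blind forecast of 3.0 kcal/mol for the reaction energy in electronic energy between the separate, relaxed molecules of the two sides at ωB97M-V/def2-TZVP//B3LYP-D3(BJ)/def2-SVP in the gas phase was 3.0 kcal/mol too high.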